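We begin at the reactant end of the path, with every bond as drawn on the left of this reaction: `N#Cc1cccc(C[N+:8]([B-:7](F)(F)[CH2:6][CH:9]=[CH2:4])=[CH2:5])c1>>N#Cc1cccc(C[N:8]([B:7](F)F)[CH2:5][CH2:4][CH:9]=[CH2:6])c1`.

Take the left side atom by atom. N8 carries a benzyl group with a cyano group on its ring, it is double-bonded to the methylene C5, and it is bonded to B7. N8 bears a positive formal charge and B7 a negative one. B7 holds two fluorines and an allyl group, which runs from the methylene C6 through C9 to the terminal methylene C4, with the double bond between C9 and C4. Now follow the atoms round: C4, C9, C6, B7, N8, C5. You have counted a chain of six atoms, and its two ends, C4 and C5, are the atoms to be joined.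

The step drawn here, read from left to right, is a transfer of the allyl group from boron to the imine carbon within the adduct of an allylborane with an imine, over a ring of six, giving an aminoborane.

Now read the right side of the reaction. C4-C5 forms and C6-B7 breaks. C4-C9 drops to a single bond, C9-C6 rises to a double bond, and N8-C5 drops to a single bond. Boron keeps its two fluorines and its bond to N8, and both formal charges are gone. The new chain on N8 runs through C5, C4 and C9 to C6, with the double bond between C9 and C6.

The drawing leaves the energies open. For all that comes next, unless the sentence names something else, read every energy as electronic energy at B3LYP-D3(BJ)/def2-SVP in the gas phase and every barrier as measured from the minimum at the reactant end of the path. This step's numbers are for its boat transition state. The bond orders are of Wiberg's kind, in the IAO basis.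

Now fix your eye on C4-C5 and C6-B7. 23% of the way along the stretch of the path in which the bonds change, the electronic energy at B3LYP-D3(BJ)/def2-SVP in the gas phase lies 6.5 kcal/mol above the minimum at the reactant end of the path; C4-C5 measures 2.43 Å (bond order 0.16), C6-B7 measures 1.72 Å (0.76).

Where, then, does the transition state lie? The transition state lies at 45% of the stretch of the path in which the bonds change.

How far have the bond changes come there? Judged by how far the bond changes have come at the transition state, 40% on average (under 40% early, over 60% late), the transition state is central; the per cent of the stretch says where it lies on the way, which is another measure.

And how high is it? The calculation gives a 10.2 kcal/mol barrier at B3LYP-D3(BJ)/def2-SVP in the gas phase, in electronic energy, above the minimum at the reactant end of the path. Beside it stands a 14.8 kcal/mol barrier at ωB97M-V/def2-TZVP//B3LYP-D3(BJ)/def2-SVP in the gas phase, in electronic energy, above the minimum at the reactant end of the path.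

Do C4-C5 and C6-B7 change together or one after the other? Along the path C4-C5 and C6-B7 change together. Along the path the bonds change in one stage.

Now go on along the path, beyond the transition state. Look again at C4 and C5, and at C6 and B7. 99% of the way along the stretch of the path in which the bonds change, the electronic energy at B3LYP-D3(BJ)/def2-SVP in the gas phase lies 16.5 kcal/mol below the minimum at the reactant end of the path; C4-C5 measures 1.59 Å (bond order 0.95), C6-B7 measures 2.59 Å (0.06).

The point at 99% of that stretch is not the path's end: its energy stands 9.4 kcal/mol above the minimum at the product end of the path. You end with a -25.9 kcal/mol reaction energy at B3LYP-D3(BJ)/def2-SVP in the gas phase, in electronic energy, between the minima at the two ends of the path.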